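Study notes on one step, kept for later. All the forecaster could see was the drawn reaction, the bonds that change, the method and the medium; it could see no number from the calculation.

The reaction as drawn is `Fc1cccc(/[CH:8]=[CH:4]/[CH2:9][S:2][C:3]#[N:5])c1>>Fc1cccc([C@@H:8]([N:5]=[C:3]=[S:2])[CH:4]=[CH2:9])c1`. The step drawn here, read from left to right, is a [3,3]-sigmatropic rearrangement of an allylic cyanate or thiocyanate to an isocyanate or isothiocyanate.

Read the left side along the chain. C8 carries the aryl ring and is doubly bonded to C4. C4 is joined to the methylene carbon C9, C9 is joined to S2, S2 is joined to the cyano carbon C3, and C3 is triply bonded to N5. The fluorine stands meta to the chain on the ring. On the right side, N5 sits on C8, and C8 also carries the aryl ring and a vinyl group. Of the drawn bonds, N5-C8 forms and S2-C9 breaks. In the same step C4-C8 drops to a single bond, C9-C4 rises to a double bond, C3-S2 rises to a double bond, and N5-C3 drops to a double bond. The reacting atoms S2, C3, N5, C8, C4 and C9 make a ring of six atoms at the transition state.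

The forecaster reasoned that this should be one cyclic shift through that ring. It judged that the step should be thermally easy because the isothiocyanate would be the preferred isomer. It reasoned that the breaking sulfur-carbon bond should leave partial positive character on the allyl fragment. The aryl ring on C8 was thought to delocalize that developing charge. The meta fluorine was expected to raise the barrier slightly and leave the picture unchanged. The forecaster concluded with one definite figure for the barrier. Since the step should release energy, the transition state was expected to come early. The forecaster argued that sulfur-carbon bonds were long and soft, so S2-C9 should be stretched considerably from its normal length. The forming N5-C8 should stay long, and benzylic stabilization should encourage a more dissociative geometry there. It guessed a definite length for each of the two bonds. The forecaster concluded that the transition state as a whole would be early.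

Now the calculation, in this order: the height of the barrier, the two lengths, the bond orders, the charges, and the place of the saddle point on the path. For the energies, unless something else is named, barriers are counted from the reactant at its lowest located minimum and given in electronic energy, in the gas phase, at ωB97M-V/def2-TZVP//B3LYP-D3(BJ)/def2-SVP. The calculation gives a barrier of 26.7 kcal/mol above the reactant at its lowest located minimum, in electronic energy at ωB97M-V/def2-TZVP//B3LYP-D3(BJ)/def2-SVP in the gas phase. The blind forecast of 26.0 kcal/mol for the barrier in electronic energy above the reactant at its lowest located minimum at ωB97M-V/def2-TZVP//B3LYP-D3(BJ)/def2-SVP in the gas phase proved 0.7 kcal/mol too low, which counts as a hit.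

Next comes the bond being made between N5 and C8, absent from the reactant as drawn. The path ends with N5-C8 measuring 1.44 Å at the product end of the path, and the saddle point shows N5-C8 measuring 2.11 Å at the transition state. The forecast of 2.20 Å for N5-C8 proved 0.09 Å too long, which counts as a hit.

The bond being lost is S2-C9. On the sulfur side the path opens with S2-C9 measuring 1.88 Å at the reactant end of the path, and the optimised structure has S2-C9 measuring 2.81 Å at the transition state. The forecast of 2.50 Å for S2-C9 proved 0.31 Å too short.

Bond orders and charges come next: charges are IAO charges and bond orders are Wiberg bond orders in the IAO basis, at B3LYP-D3(BJ)/def2-SVP. The bonds that form and break carry an N5-C8 bond order of 0.32 at the transition state and an S2-C9 bond order of 0.21. Around the ring, the cyano end carries an N5-C3 bond order of 2.35 and a C3-S2 bond order of 1.57. The three-carbon chain carries a C9-C4 bond order of 1.66 and a C4-C8 bond order of 1.29.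

Charges need both ends of the comparison side by side. The pair for sulfur is S2 with a charge of 0.22 e at the reactant end of the path and S2 with a charge of -0.04 e at the transition state. For nitrogen the pair is N5 with a charge of -0.23 e at the reactant end of the path and N5 with a charge of -0.32 e at the transition state. At the aryl-bearing carbon the pair is C8 with a charge of -0.11 e at the reactant end of the path and C8 with a charge of 0.01 e at the transition state. At the methylene carbon the pair is C9 with a charge of -0.29 e at the reactant end of the path and C9 with a charge of -0.21 e at the transition state.

Now the progress of each bond. N5-C8 stands at 32% of its change in bond order, and S2-C9 stands at 78% of its change in bond order. The two forming and breaking bonds have made 55% of their change in bond order on average. S2-C9 is further along than N5-C8 at the transition state. Along the path the bonds change in one stage.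

Where, then, does the saddle point sit on the path? The blind forecast that the transition state would be early does not hold: this is a central transition state.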